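`C1CC1[S-:2].N#CCC[S:4][S:6]CCC#N`

The bonds at stake are S2-S4 and S4-S6 in `C1CC1[S-:2].N#CCC[S:4][S:6]CCC#N>>N#CCC[S:4][S:2]C1CC1.N#CCC[S-:6]`: S2-S4 forms and S4-S6 breaks. As drawn, from left to right, this step is a thiol-disulfide exchange, in which a thiolate attacks one sulfur of a disulfide and the other sulfur leaves as a thiolate. This calculation treats one thiolate anion and one disulfide in a continuum model of the solvent, with no explicit solvent molecule and with no thiol or added base. Partner A is `[S-:2]C1CC1`, which bears S2, and partner B is `N#CCC[S:4][S:6]CCC#N`, which bears S4 and S6. Partner A is a three-membered carbon ring carrying one sulfur. That sulfur, S2, bears the negative charge as drawn. In partner B, S4 and S6 are joined to each other, and each carries a two-carbon chain ending in a cyano group. The two halves of partner B are identical as drawn. The sulfur attacked here is S4, and S6 leaves with its chain. The ring and the cyano chains keep all their bonds in this step; the whole job is done at the sulfur atoms.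

What does the saddle point look like? How close has S2 come to S4, and how much has S4-S6 stretched by then? Partner B enters with S4-S6 measuring 2.10 Å at the reactant end of the path. The saddle point has lengths of 2.59 Å for S2-S4 and 2.41 Å for S4-S6 at the transition state. The new bond settles at S2-S4 measuring 2.08 Å at the product end of the path.

How far has each bond come in terms of bonding? The charges are IAO charges and the bond orders are of Wiberg's kind, in the IAO basis, at B3LYP-D3(BJ)/ma-def2-SVP (with p functions on hydrogen). The saddle point carries S2-S4 with a bond order of 0.41 at the transition state and S4-S6 with a bond order of 0.57. S2-S4 has covered 39% of the way to its product bond order, and S4-S6 has covered 42% of the way to its product bond order. This is a central transition state.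

Which partner hands over electrons? The attacking end has -0.82 e on S2 at the reactant end of the path, then -0.48 e on S2 at the transition state. The leaving end has -0.02 e on S6 at the reactant end of the path, then -0.32 e on S6 at the transition state. Partner A has given up 0.44 e of charge at the transition state. Which filled orbital faces the empty orbital of the other partner across the smaller gap? The gap from the HOMO of partner A to the LUMO of partner B at B3LYP-D3(BJ)/ma-def2-SVP (with p functions on hydrogen), 3.7 eV, is smaller than the gap from the HOMO of partner B to the LUMO of partner A at B3LYP-D3(BJ)/ma-def2-SVP (with p functions on hydrogen), 7.5 eV.

Now the energies. The setting, unless another is named: free energy (harmonic, 1 atm), ωB97M-V/def2-TZVP//B3LYP-D3(BJ)/ma-def2-SVP (with p functions on hydrogen), a conductor-like polarizable continuum model of water, with a barrier measured from the complex of the two partners; the geometries were optimised in that medium too. What does it cost to bend each partner into shape? The electronic distortion energy of partner B at B3LYP-D3(BJ)/ma-def2-SVP (with p functions on hydrogen) in a conductor-like polarizable continuum model of water, 13.8 kcal/mol, is larger than that of partner A, 0.1 kcal/mol. Contact between the two brings an electronic interaction energy of -14.0 kcal/mol between the two distorted partners at the transition state at B3LYP-D3(BJ)/ma-def2-SVP (with p functions on hydrogen) in a conductor-like polarizable continuum model of water.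

How high is the climb, and where does the step end? The calculation gives a barrier of 11.0 kcal/mol at ωB97M-V/def2-TZVP//B3LYP-D3(BJ)/ma-def2-SVP (with p functions on hydrogen) in a conductor-like polarizable continuum model of water, in free energy (harmonic, 1 atm), above the complex of the two partners. The step closes with a -2.5 kcal/mol reaction energy at ωB97M-V/def2-TZVP//B3LYP-D3(BJ)/ma-def2-SVP (with p functions on hydrogen) in a conductor-like polarizable continuum model of water, in free energy (harmonic, 1 atm), between the minima at the two ends of the path.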